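Let us begin with what the forecaster could see, and what it could not. It had the structures, the bonds that change, the level and the medium, and it had no number from the calculation. We put the step on the board as it stood there: `C[C:9](=[O:4])[C:7](c1ccccn1)=[C:2]=[O:6].C[C:8]#[CH:10]>>C[c:9]1[o:4][c:8](C)[cH:10][c:2](=[O:6])[c:7]1-c1ccccn1`. As drawn, from left to right, this step is a [4+2] cycloaddition of an alpha-oxoketene with an alkyne to a 4H-pyran-4-one. Partner A is `C[C:9](=[O:4])[C:7](=[C:2]=[O:6])c1ccccn1`, which bears C2, O4, O6, C7 and C9, and partner B is `[CH:10]#[C:8]C`, which bears C8 and C10.

We read the drawing slowly. C9 carries a methyl group and the oxygen O4, and C7 carries the pyridine ring. C7 is joined to the ketene carbon C2, which bears O6. In the alkyne, C8 carries a methyl group and C10 a hydrogen. Two bonds form, O4-C8 and C2-C10. The product as drawn holds a six-membered ring with one oxygen in it.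

The forecaster reasoned that the ketene carbon C2 would be strongly electrophilic and that the pyridine ring on C7 would pull electron density out of the chain. It expected C10 to be the nucleophilic end of the alkyne, since a positive charge on C8 would be stabilised by the methyl group. From this the forecaster inferred a short contact at C2-C10 and a long, incipient contact at O4-C8. The forecaster thought an alkyne would be a poorer partner than an alkene, since its pi system would be stronger and its carbons would have to bend out of line. That cost should appear in the barrier above the complex of the two partners. The forecaster judged that the ring closure would release energy and that this would keep the saddle point from being late. The forecaster concluded that one bond largely made and the other hardly begun would amount to a central transition state.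

Now we turn to the calculation, which locates a saddle point with a single imaginary frequency of 395i cm-1. We start with the carbon-carbon contact, which stands at a C2-C10 distance of 1.96 Å at the transition state. The forecast of 2.05 Å for C2-C10 is 0.09 Å longer than the calculated value and counts as a hit. The carbon-oxygen contact comes next, at an O4-C8 distance of 2.38 Å. The forecast of 2.70 Å for O4-C8 is 0.32 Å longer than the calculated value. At the other end of the path we find a C2-C10 distance of 1.46 Å at the product end of the path and an O4-C8 distance of 1.36 Å.

How far have the bonds come? Bond orders are Wiberg bond orders in the IAO basis and charges are IAO charges, at B3LYP-D3(BJ)/def2-SVP. The two forming bonds carry C2-C10 with a bond order of 0.40 at the transition state and O4-C8 with a bond order of 0.09. The alkyne bond stands as C8-C10 with a bond order of 2.44, and on partner A we read C7-C2 with a bond order of 1.39 and C9-C7 with a bond order of 1.12. C2-C10 has covered 37% of the way to its product bond order, and O4-C8 has covered 9% of the way to its product bond order. On average the two forming bonds stand at 23% of their change in bond order. Where does that place the saddle point on the path? The blind forecast that the transition state would be central does not hold: the saddle point is early.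

Next we look at the motion and the electrons. C2-C10 makes up 85% of the stretching of the two forming bonds in the imaginary mode, and O4-C8 makes up 15% of the stretching of the two forming bonds in the imaginary mode. The gap from the HOMO of partner A to the LUMO of partner B at B3LYP-D3(BJ)/def2-SVP, 7.8 eV, is larger than the gap from the HOMO of partner B to the LUMO of partner A at B3LYP-D3(BJ)/def2-SVP, 5.6 eV. Partner B has given up 0.24 e of charge at the transition state, and partner A has taken up 0.24 e of charge at the transition state.

That leaves the energies. What follows is electronic energy at PBE0-D3(BJ)/def2-TZVP on geometries from B3LYP-D3(BJ)/def2-SVP in the gas phase wherever nothing else is named, with each barrier counted from the complex of the two partners. Over the whole step the calculation gives a reaction energy in electronic energy between the minima at the two ends of the path at PBE0-D3(BJ)/def2-TZVP//B3LYP-D3(BJ)/def2-SVP in the gas phase that comes to -62.5 kcal/mol. We now pull the saddle point apart into its two distorted partners and the attraction between them. The 25.5 kcal/mol of electronic energy to distort partner A, the 7.4 kcal/mol of electronic energy to distort partner B and the electronic interaction energy of -15.6 kcal/mol between them add up to the barrier of 17.3 kcal/mol in electronic energy above the separated molecules at B3LYP-D3(BJ)/def2-SVP in the gas phase. Counting from the complex, we arrive at a barrier of 19.4 kcal/mol in electronic energy above the complex of the two partners at PBE0-D3(BJ)/def2-TZVP//B3LYP-D3(BJ)/def2-SVP in the gas phase. The blind forecast of 24.0 kcal/mol for the barrier in electronic energy above the complex of the two partners at PBE0-D3(BJ)/def2-TZVP//B3LYP-D3(BJ)/def2-SVP in the gas phase lies 4.6 kcal/mol over the calculated value. With the geometries unchanged, a better level, ωB97M-V/def2-TZVP, gives this step a barrier of 24.9 kcal/mol above the complex of the two partners and a reaction energy of -54.9 kcal/mol.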